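`[H]/N=[C:9](\[N:1]=[C:3]=O)[C:7](=C)C`
`[H]/N=[C:9](\[N:1]=[C:3]=[O:5])[C:7](=C)C`

Where does the isopropenyl carbon C7 go when it leaves C9: to the isocyanate carbon C3, or to the nitrogen N1?

The reactant is `[H]/N=[C:9](\[N:1]=[C:3]=O)[C:7](=C)C`. C9 carries an imine nitrogen with its hydrogen, the isopropenyl group through C7, and N1. N1 in turn holds the isocyanate carbon C3, which is double-bonded to O5. Two product sides stand against this one structure.

What changes in channel 2? The reaction is `[H]/N=[C:9](\[N:1]=[C:3]=O)[C:7](=C)C>>C=[C:7](C)[C:3](=O)[N:1]=[C:9]=N`. C9-C7 breaks and C7-C3 forms. The product is one molecule, an acyl carbodiimide in which C3 sits between C7 and N1. The reacting atoms C7, C3, N1 and C9 form a ring of four atoms at the transition state.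

What changes in channel 1? The reaction is `[H]/N=[C:9](\[N:1]=[C:3]=[O:5])[C:7](=C)C>>[O+:5]#[C-:3].C=[C:7](C)[N:1]=[C:9]=N`. C9-C7 breaks here as well, and the new bond is C7-N1. N1-C3 breaks, and C3 and O5 appear on the product side as carbon monoxide, beside the carbodiimide `C=C(C)N=C=N`. This channel has three bonds that form or break where channel 2 has two.

Three things are open. What does each saddle point look like? How evenly do the bonds share the change? How high is each barrier?

How long are the changing bonds in channel 2? The optimised saddle point shows C7-C3 at 1.73 Å and C9-C7 at 1.79 Å at the transition state of channel 2. Set side by side, C9-C7 at the transition state of channel 2, 1.79 Å, is longer than C7-C3, 1.73 Å.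

And in channel 1? There the geometry has C7-N1 at 1.92 Å and N1-C3 at 1.92 Å and C9-C7 at 1.62 Å at the transition state of channel 1. For the two bonds at N1, C7-N1 at the transition state of channel 1, 1.92 Å, and N1-C3, 1.92 Å, are about the same.

How far have the bonds come? A word on the yardstick: bond orders are Wiberg bond orders in the IAO basis, at B3LYP-D3(BJ)/def2-SVP on the data set's geometries. In channel 2, on average the two forming and breaking bonds stand at 55% of their change in bond order at the transition state of channel 2. In channel 1, on average the three forming and breaking bonds stand at 46% of their change in bond order at the transition state of channel 1. On the position of the two saddle points, the transition state is central in both channels.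

Which of the three bonds of channel 1 has changed by the greatest share? On the bond to the departing carbon monoxide, N1-C3 is further along than C7-N1 at the transition state of channel 1, and N1-C3 is further along than C9-C7 at the transition state of channel 1. For the remaining pair, at the transition state of channel 1, C9-C7 and C7-N1 are about equally far along.

How evenly is the change spread in each channel? In the calculation, the synchronicity at the transition state of channel 2, 0.88, is larger than that at the transition state of channel 1, 0.70.

Now the energies need a convention: energies are given in electronic energy at B3LYP-D3/TZVP in the gas phase, unless something else is named, and a barrier is counted from the reactant as the data set optimised it on its own. The energies are the RGD1 data set's own, at B3LYP-D3/TZVP; the set assigned each saddle point to its reaction with a trained classifier and reports no path followed from any of them at a DFT level; bond orders and charges are ours, at B3LYP-D3(BJ)/def2-SVP on the data set's geometries.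

What does each product side come to? By the computed values, the reaction energy in electronic energy at B3LYP-D3/TZVP in the gas phase (between the molecules of the two sides, each as the data set optimised it on its own) on channel 2, 7.3 kcal/mol, is lower than that on channel 1, 22.0 kcal/mol.

How high are the barriers? For the common reactant, going from channel 1 to channel 2 lowers the barrier in electronic energy at B3LYP-D3/TZVP in the gas phase (above the reactant as the data set optimised it on its own) by 20.7 kcal/mol, from 88.0 kcal/mol to 67.3 kcal/mol. The verdict on the fork: channel 2 has the lower barrier of the two channels told here.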